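Let us begin with what both reactions share. Each starts from a five-membered ring of four nitrogens and one carbon, and that carbon carries a trifluoromethyl group. What happens to that ring? It opens. In the labelled scheme `COC[n:5]1[n:6][n:8][c:7](C(F)(F)F)[n:2]1>>COC[N-:5][N+:2]#[C:7]C(F)(F)F.[N:6]#[N:8]` you can follow every atom: C7-N8 breaks, N5-N6 breaks, and N6 and N8 leave as a molecule of nitrogen. Left behind is an open chain of N5, N2 and C7, drawn with a negative charge on N5, a positive charge on N2 and a triple bond between N2 and C7. Two ring bonds break, and they are the same two in both reactions.

So what differs? One group. On N5, one reaction has methoxymethyl, `COC[n:5]1[n:6][n:8][c:7](C(F)(F)F)[n:2]1`, and the other has isopropyl, `CC(C)[n:5]1[n:6][n:8][c:7](C(F)(F)F)[n:2]1`. Now see where that group stands. It is attached directly to N5, and N5 is a reacting atom, at one end of the breaking bond N5-N6. C7 lies two bonds away from N5, through N2.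

You now have three questions. What does the swap do to the barrier? Does N5-N6 respond at the transition state? And does C7-N8, on the other side of the ring, respond as well?

Take the barrier, and fix the ground rules: unless something else is named, an energy here is an electronic energy at ωB97M-V/def2-TZVP on geometries from B3LYP-D3(BJ)/def2-SVP in the gas phase, and a barrier is counted from the minimum at the reactant end of the path. Set the two rings side by side: going from the methoxymethyl member to the isopropyl member raises the barrier in electronic energy above the minimum at the reactant end of the path at ωB97M-V/def2-TZVP//B3LYP-D3(BJ)/def2-SVP in the gas phase by 2.4 kcal/mol, from 50.9 kcal/mol to 53.3 kcal/mol.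

Now go to the saddle points, and keep one convention in mind for what comes: bond orders are Wiberg bond orders in the IAO basis and charges are IAO charges, at B3LYP-D3(BJ)/def2-SVP. Where on the path does each one sit? The transition state is late in both members.

Begin with the bond at the substituted nitrogen. How long is N5-N6 there? N5-N6 at the transition state of the isopropyl member, 2.27 Å, is longer than that bond at the transition state of the methoxymethyl member, 2.23 Å. Turn next to C7-N8, the other bond that breaks, and to N6 and N8, the two nitrogens that depart. What do they show? The two members are about the same in the C7-N8 distance, the charge on N6 and the charge on N8, all at the transition state.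

Now the atoms that stay. What sits on C7, the carbon that keeps the trifluoromethyl group? The charge on C7 at the transition state of the methoxymethyl member, 0.01 e, is more positive than that at the transition state of the isopropyl member, -0.02 e. And what sits on the nitrogen that holds the varied group? The calculation has a charge of -0.19 e on N5 at the transition state of the methoxymethyl member, beside a charge of -0.17 e on N5 at the transition state of the isopropyl member.

Where does each path end, with the nitrogen gone and the chain open? The reaction energy in electronic energy between the minima at the two ends of the path at ωB97M-V/def2-TZVP//B3LYP-D3(BJ)/def2-SVP in the gas phase for the methoxymethyl member, 23.6 kcal/mol, is lower than that for the isopropyl member, 25.5 kcal/mol.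

One last comparison is yours to make, against the barriers you saw earlier. The calculation also has a barrier of 43.3 kcal/mol in electronic energy above the minimum at the reactant end of the path at B3LYP-D3(BJ)/def2-SVP in the gas phase for the methoxymethyl member. Beside it stands a barrier of 45.7 kcal/mol in electronic energy above the minimum at the reactant end of the path at B3LYP-D3(BJ)/def2-SVP in the gas phase for the isopropyl member.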